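A forecaster looking only at this step would have the drawn structures and the list of changing bonds in front of it, and it would have no number of the calculation. The step is drawn as `CC(C)(N)[CH:9]=[O:7].[H][H]>>CC(C)(N)[CH2:9][OH:7]`. Partner A is `[H][H]`, which bears Ha and Hb, and partner B is `CC(C)(N)[CH:9]=[O:7]`, which bears O7 and C9. Ha goes to C9 and Hb goes to O7. C9-Ha and O7-Hb form, Hb-Ha breaks, and C9-O7 drops to a single bond. The carbon next to the aldehyde carbon bears two methyl groups and an amino group.

How hard should this addition be? The forecaster reasoned that the hydrogen molecule would offer only a strong nonpolar bond, with no lone pair and no convenient empty orbital. It reasoned that this bond would have to be stretched and polarized before either end could move to its new partner. The forecaster pictured poor orbital overlap in the ring of four atoms that joins C9, Ha, Hb and O7. It thought that the amino group would give little help from one carbon away. On these points the forecaster guessed a figure for the barrier above the complex.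

What should the transition state look like? The forecaster expected the hydrogen molecule to be stretched beyond its normal length. It expected the new C9-Ha bond to be still long at that point. The forecaster reasoned that the breaking of the hydrogen molecule would be far advanced while the new bonds would still be incomplete, and it concluded that the transition state should be central.

Now the calculation, and the terms of its bond analysis: charges are IAO charges and bond orders are Wiberg bond orders in the IAO basis, at B3LYP-D3(BJ)/def2-SVP. What kind of event does it describe? The calculation finds a single imaginary frequency of 2133i cm-1, and along the path the bonds change in one stage. The motion in that mode divides among the three bonds: O7-Hb makes up 44% of the stretching of the three forming and breaking bonds in the imaginary mode, and Hb-Ha makes up 42% of the stretching of the three forming and breaking bonds in the imaginary mode. C9-Ha makes up 14% of the stretching of the three forming and breaking bonds in the imaginary mode.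

How far has the hydrogen molecule opened? The optimised structures have Hb-Ha measuring 0.76 Å at the reactant end of the path and Hb-Ha measuring 1.01 Å at the transition state. The forecast of 1.03 Å for Hb-Ha came out 0.02 Å too long, which counts as a hit.

And the new bond at carbon? The calculation sets C9-Ha measuring 1.11 Å at the product end of the path beside C9-Ha measuring 1.48 Å at the transition state. The forecast of 1.48 Å for C9-Ha came out exactly right, which counts as a hit. At the oxygen the computed path has O7-Hb measuring 0.97 Å at the product end of the path beside O7-Hb measuring 1.38 Å at the transition state.

Where along the reaction does the saddle point stand? The computed bond orders are a C9-Ha bond order of 0.38, an O7-Hb bond order of 0.18 and an Hb-Ha bond order of 0.27, and the carbonyl bond shows a C9-O7 bond order of 1.16. Hb-Ha has covered 73% of the way to its product bond order, and C9-Ha has covered 40% of the way to its product bond order. O7-Hb has covered 20% of the way to its product bond order. The three forming and breaking bonds have made 44% of their change in bond order on average, and the structure has a synchronicity of 0.68 at the transition state. The blind forecast that the transition state would be central holds: the transition state is central.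

Which way does charge move? Partner A has given up 0.29 e of charge at the transition state, and partner B has taken up 0.29 e of charge at the transition state. On the hydrogen that goes to oxygen, the calculation has Hb with a charge of 0.01 e at the reactant end of the path and Hb with a charge of 0.36 e at the transition state. On the oxygen itself it has O7 with a charge of -0.38 e at the reactant end of the path and O7 with a charge of -0.64 e at the transition state.

How high is the climb, then? Unless something else is named, an energy here is an electronic energy at ωB97M-V/def2-TZVP on geometries from B3LYP-D3(BJ)/def2-SVP in the gas phase, and a barrier is counted from the complex of the two partners. The two partners pay for their new shapes, and the electronic distortion energy of partner A at B3LYP-D3(BJ)/def2-SVP in the gas phase, 16.1 kcal/mol, is smaller than that of partner B, 18.8 kcal/mol. Between the distorted partners the calculation has an electronic interaction energy of 29.1 kcal/mol between the two distorted partners at the transition state at B3LYP-D3(BJ)/def2-SVP in the gas phase. The step as a whole comes with a -23.9 kcal/mol reaction energy in electronic energy between the minima at the two ends of the path at ωB97M-V/def2-TZVP//B3LYP-D3(BJ)/def2-SVP in the gas phase. One count of the climb gives a barrier of 64.1 kcal/mol in electronic energy above the separated molecules at B3LYP-D3(BJ)/def2-SVP in the gas phase. The other count gives a barrier of 65.9 kcal/mol in electronic energy above the complex of the two partners at ωB97M-V/def2-TZVP//B3LYP-D3(BJ)/def2-SVP in the gas phase. The blind forecast of 75.0 kcal/mol for the barrier in electronic energy above the complex of the two partners at ωB97M-V/def2-TZVP//B3LYP-D3(BJ)/def2-SVP in the gas phase came out 9.1 kcal/mol too high.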